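`COC(OC)[C:2]1=[CH:3][CH2:8][O:9][S@@:6](=O)[CH2:7]1>>COC(OC)[C:2]([CH:3]=[CH2:8])=[CH2:7].O=[S:6]=[O:9]`

`O=[S@@:6]1[CH2:7][CH:2]=[CH:3][CH2:8][O:9]1>>O=[S:6]=[O:9].[CH2:7]=[CH:2][CH:3]=[CH2:8]`

Taken from left to right as drawn, the one reaction is a retro-hetero-Diels-Alder loss of sulfur dioxide from a sultine to a diene and so is the other.

The single change between the two: C2 carries a dimethoxymethyl group in the dimethoxymethyl member and a hydrogen in the hydrogen member. Left-hand side of each member: one molecule, a ring of six atoms as drawn, running C2, C3, C8, O9, S6, C7 and back to C2, with a double bond between C2 and C3 and one further oxygen on S6, outside the ring. Right-hand side of each: two molecules, a diene with the carbon chain C7, C2, C3, C8, and sulfur dioxide, made of S6, O9 and that further oxygen. C7-S6 breaks and C8-O9 breaks, and the ring is gone with them. The right-hand side joins no pair of atoms that stood apart on the left. C7-C2 rises to a double bond, C3-C8 rises to a double bond, O9-S6 rises to a double bond, and C2-C3 drops to a single bond. Now the group's place. On the left it stands on C2, itself an atom whose bonds change, with C7 and C3 as ring neighbours. On the right it stands on C2 as an inner carbon of the diene, with C7 beside it as a methylene end and C3 between it and C8. Sulfur dioxide carries no part of it.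

In the solvent model no structure is relaxed again: reactants and products stand as optimised in the gas phase; neither the kind of energy nor the level changes: each number is an electronic reaction energy at B3LYP-D3(BJ)/def2-SVP; two reaction energies within 1.0 kcal/mol of each other are too close to call; otherwise the more negative one is named as the lower; both reaction energies are defined alike: the difference between the separate, relaxed molecules of the two sides, with the left-hand side subtracted.

In the gas phase the reaction energy of the dimethoxymethyl member is 20.7 kcal/mol and that of the hydrogen member 14.4 kcal/mol; the two differ by 6.3 kcal/mol, with the hydrogen member the lower.

Taken in a conductor-like polarizable continuum model of acetonitrile, the reaction energy is 21.2 kcal/mol in the dimethoxymethyl member's case and 15.5 kcal/mol in the hydrogen member's; the difference comes to 5.7 kcal/mol, and the lower value belongs to the hydrogen member.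

The difference, the hydrogen member's reaction energy less the dimethoxymethyl member's, is what a formal exchange would cost or give: the hydrogen member's reaction forwards together with the dimethoxymethyl member's backwards.

As the medium changes, the dimethoxymethyl member's reaction energy shifts by +0.5 kcal/mol, the hydrogen member's by +1.1 kcal/mol; that takes the difference from -6.3 kcal/mol to -5.7 kcal/mol: a change of 0.6 kcal/mol.

From 221 reactions of this class 240 pairs were formed and counted: signs aside, the median is 0.6 kcal/mol for a reaction energy's shift and 0.3 kcal/mol for a difference's change, and 0.7 kcal/mol bounds the change in eight pairs out of ten; ranking is possible in the gas phase for 132 pairs: in the conductor-like model of acetonitrile the ranking comes out the same in 120, opposite in none, too close to call in 12; this pair is part of that count.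

On a further pair from this class, the difference in the conductor-like model of acetonitrile can be put equal to the one in the gas phase, a rule that is off by 0.7 kcal/mol or less eight times out of ten; in 120 of the 132 ranked pairs the lower member stays the same; for a single reaction energy the median shift is 0.6 kcal/mol, two times the difference's 0.3 kcal/mol or more; the 0.7 kcal/mol reflects how the differences scatter, not how accurate the continuum model is.

This pair's own difference changes by 0.6 kcal/mol between the two settings, within the rule's 0.7 kcal/mol; the ranking is the same both times: the hydrogen member lies lower in the gas phase and in the conductor-like model of acetonitrile.

How often such an estimate holds was counted on some computed cases of the class; for further cases it may hold less often.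

Oxidised sulfur needs a larger basis than def2-SVP. With the geometries unchanged, a better level, ωB97M-V/def2-TZVP, gives gas-phase reaction energies of +13.5 kcal/mol for the dimethoxymethyl member and +8.8 kcal/mol for the hydrogen member.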